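Start with what is drawn. The diene is the five-membered ring `CO[c:2]1o[cH:5][cH:8][cH:1]1`, with a methoxy group on C2 and plain hydrogens on C1, C8 and C5. Its partner is the alkyne `N#C[C:6]#[C:3]C#N`, with a cyano group on C6 and another on C3. The product `CO[C@:2]12O[C@H:5]([CH:8]=[CH:1]1)[C:3](C#N)=[C:6]2C#N` shows what must happen. C2-C6 forms and C5-C3 forms, and the ring oxygen ends up as a bridge between C2 and C5. The reacting atoms close a ring of six atoms at the transition state.

The forecaster reasoned that two cyano groups make the alkyne a very reactive partner. It reasoned that the methoxy group pushes electron density into the diene. Such a pairing should give a low barrier, the forecaster thought. For the reaction energy, the forecaster argued that trading pi bonds for two sigma bonds pays well. It expected the loss of the ring's special stability and the tight bicyclic frame to take some of that back, so the step should still release energy.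

Before any number, the convention: energies are given in electronic energy at ωB97M-V/def2-TZVP//B3LYP-D3(BJ)/def2-SVP in the gas phase, unless something else is named, and a barrier is counted from the separated molecules. For the climb to the saddle point the calculation gives a 10.5 kcal/mol barrier in electronic energy above the separated molecules at ωB97M-V/def2-TZVP//B3LYP-D3(BJ)/def2-SVP in the gas phase. On the height of that climb, the blind forecast of 9.0 kcal/mol for the barrier in electronic energy above the separated molecules at ωB97M-V/def2-TZVP//B3LYP-D3(BJ)/def2-SVP in the gas phase was 1.5 kcal/mol too low, which counts as a hit. The blind forecast of -22.0 kcal/mol for the reaction energy in electronic energy between the separate, relaxed molecules of the two sides at ωB97M-V/def2-TZVP//B3LYP-D3(BJ)/def2-SVP in the gas phase was 3.2 kcal/mol too high.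

The same saddle point can be quoted in other kinds of energy. With vibrations at their ground level included, going from electronic energy to electronic energy with zero-point energy at B3LYP-D3(BJ)/def2-SVP in the gas phase moves the barrier, counted from the separated molecules, by 0.4 kcal/mol, which counts as about the same. For the heat content, going from electronic energy to enthalpy at B3LYP-D3(BJ)/def2-SVP in the gas phase moves the barrier, counted from the separated molecules, by 0.0 kcal/mol, which counts as about the same. The free energy of activation is the free energy of the transition state minus that of the starting point, with thermal and entropy terms counted in at a chosen temperature and standard state. In that kind the result is a 21.6 kcal/mol barrier in free energy (harmonic, 1 atm) above the separated molecules at ωB97M-V/def2-TZVP//B3LYP-D3(BJ)/def2-SVP in the gas phase. Changing the standard state leaves a 19.7 kcal/mol barrier in free energy (harmonic, 1 M) above the separated molecules at ωB97M-V/def2-TZVP//B3LYP-D3(BJ)/def2-SVP in the gas phase. Treating the soft vibrations differently yields a 20.3 kcal/mol barrier in free energy (low modes after Grimme, 1 M) above the separated molecules at ωB97M-V/def2-TZVP//B3LYP-D3(BJ)/def2-SVP in the gas phase.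

Then there is the question of where the count begins. The two molecules can first settle into a complex, and from there the saddle point stands at a 14.8 kcal/mol barrier in electronic energy above the complex of the two partners at ωB97M-V/def2-TZVP//B3LYP-D3(BJ)/def2-SVP in the gas phase. The free energy from this second zero comes out as a 16.6 kcal/mol barrier in free energy (harmonic, 1 atm) above the complex of the two partners at ωB97M-V/def2-TZVP//B3LYP-D3(BJ)/def2-SVP in the gas phase. At the level of the geometries, counted from the complex of the two partners the barrier in electronic energy at B3LYP-D3(BJ)/def2-SVP in the gas phase is 7.1 kcal/mol higher than counted from the separated molecules. One caution: in a basis of this size each partner borrows the other's basis functions once the two are close, which lowers the complex and the transition state by a few kcal/mol against the separated molecules (basis-set superposition).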